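One bond has to be made and none has to be broken in `CC(=O)Oc1cc(C)[n:5][c:9]([N:7]=[N+:4]=[N-:8])c1>>CC(=O)Oc1cc(C)[n:5]2[c:9](c1)[n:7][n:4][n:8]2`: N5-N8 forms. As drawn, from left to right, this step is an azide-tetrazole ring closure.

The reactant has a six-membered ring with the nitrogen N5 in it. Its neighbour C9 carries the azide chain N7, N4, N8, with a formal plus charge on N4 and a formal minus charge on N8. The other neighbour of N5 bears the methyl group, and the ring carbon opposite N5 bears the acetate group through its oxygen. Joining N8 to N5 closes a five-membered ring of N5, C9, N7, N4 and N8, which shares the atoms N5 and C9 with the six-membered ring. The product as drawn has no formal charges. In the drawing, C9-N7 gains double-bond character. The methyl and acetate groups take no part in the drawn bond changes.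

The saddle point and the minima on both sides were optimised at B3LYP-D3(BJ)/def2-SVP, and every other level here is a single point on those geometries. How high is the saddle point on the way from the open azide to the closed ring? How far does that number differ from one level to another? And where does the product lie relative to the reactant at each level? The level is B3LYP-D3(BJ)/def2-SVP in the gas phase, the energies are given in electronic energy and a barrier is counted from the reactant at its lowest located minimum, unless something else is named.

A change of basis set comes first: from B3LYP-D3(BJ)/def2-SVP to B3LYP-D3(BJ)/def2-TZVP//B3LYP-D3(BJ)/def2-SVP the barrier, counted from the reactant at its lowest located minimum, moves by 0.0 kcal/mol: the two values count as about the same; both barriers are in electronic energy in the gas phase. The next single point changes the functional as well, and from B3LYP-D3(BJ)/def2-SVP to PBE0-D3(BJ)/def2-TZVP//B3LYP-D3(BJ)/def2-SVP the barrier, counted from the reactant at its lowest located minimum, moves by 0.4 kcal/mol: the two values count as about the same; both barriers are in electronic energy in the gas phase. The last single point changes it once again, and from B3LYP-D3(BJ)/def2-SVP to ωB97M-V/def2-TZVP//B3LYP-D3(BJ)/def2-SVP the barrier, counted from the reactant at its lowest located minimum, moves by 0.2 kcal/mol: the two values count as about the same; both barriers are in electronic energy in the gas phase.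

Now the barriers themselves. The barrier in electronic energy above the reactant at its lowest located minimum in the gas phase, always with the saddle point and the minima on both sides as optimised at B3LYP-D3(BJ)/def2-SVP, comes to 19.9 kcal/mol at B3LYP-D3(BJ)/def2-SVP, 19.9 kcal/mol at B3LYP-D3(BJ)/def2-TZVP, 19.5 kcal/mol at PBE0-D3(BJ)/def2-TZVP and 19.7 kcal/mol at ωB97M-V/def2-TZVP.

What remains is the energy of the closed ring relative to the open azide. The step has a 0.0 kcal/mol reaction energy at B3LYP-D3(BJ)/def2-SVP in the gas phase, in electronic energy, between the reactant and the product, each at its lowest located minimum. A change of basis set gives a 0.5 kcal/mol reaction energy at B3LYP-D3(BJ)/def2-TZVP//B3LYP-D3(BJ)/def2-SVP in the gas phase, in electronic energy, between the reactant and the product, each at its lowest located minimum. Next comes a -5.2 kcal/mol reaction energy at PBE0-D3(BJ)/def2-TZVP//B3LYP-D3(BJ)/def2-SVP in the gas phase, in electronic energy, between the reactant and the product, each at its lowest located minimum. The series ends with a -5.3 kcal/mol reaction energy at ωB97M-V/def2-TZVP//B3LYP-D3(BJ)/def2-SVP in the gas phase, in electronic energy, between the reactant and the product, each at its lowest located minimum.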